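`C[CH:9]([NH2:2])[CH2:8]N/[C:5](N)=[N:3]\N`

Note to self, groups first, as drawn: C9 carries a methyl group, the amino nitrogen N2 and the methylene carbon C8; C8 links through a secondary nitrogen to C5; C5 carries an amino group and a double bond to N3, and N3 ends in an amino group of its own. The whole step on one line: `C[CH:9]([NH2:2])[CH2:8]N/[C:5](N)=[N:3]\N>>[H]/[N:2]=[CH:9]\C.N[NH:3][C:5]1(N)N[CH2:8]1`. A class here gathers steps in which the same bonds change; in this step a carbon-carbon bond forms, a hydrogen-nitrogen bond forms, a carbon-carbon bond breaks, a hydrogen-nitrogen bond breaks, a carbon-nitrogen single bond becomes a double bond and a carbon-nitrogen double bond becomes a single bond; its fellow members are steps that start from one molecule, from two public data sets, recomputed here. For the class it counts which bonds change and which of them share an atom, nothing else in the molecule; no member has more than 10 non-hydrogen atoms.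

One open chain goes in and two molecules come out. H2 starts on N2, as one of the two hydrogens of the amino group there. N2-H2 breaks and N3-H2 forms. C9-C8 breaks, and that cut is what separates the two products. The methylene carbon gets a new partner as C8-C5 forms. C9-N2 rises to a double bond, and C5-N3 drops to a single bond. At the saddle point the reacting atoms C9, C8, C5, N3, H2 and N2 form a ring of six atoms. One product is `[H]/[N:2]=[CH:9]\C`, an imine with one hydrogen on N2, and C9 now bears a hydrogen and the methyl group. The other product, `N[NH:3][C:5]1(N)[CH2:8]N1`, has a new three-membered ring of C5, C8 and the secondary nitrogen, and N3 now bears the former H2 and its amino group.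

One level throughout, B3LYP-D3(BJ)/def2-SVP, geometries and harmonic frequencies included; 298.15 K, an ideal gas at 1 atm; in this class one molecule passes through the saddle point; each barrier is taken from the minimum at the reactant end of the path. A Gibbs free energy of activation adds to the electronic barrier the changes in zero-point energy, thermal enthalpy and, times minus the temperature, entropy. -4.1 kcal/mol: that is the correction of this step, whose barrier is 80.0 kcal/mol in electronic energy and 75.9 kcal/mol in free energy. 39 steps counted for the class: a median correction of -3.1 kcal/mol, four in five between -4.5 kcal/mol and -2.0 kcal/mol; this step's correction lies inside that range. With 3.1 kcal/mol taken off, the electronic barrier met the barrier in free energy within 1.4 kcal/mol in at least four of five counted steps; the same serves for a further step of the class. Tried on this step: 80.0 kcal/mol with 3.1 kcal/mol taken off comes to 76.9 kcal/mol; the calculation gives 75.9 kcal/mol: 1.0 kcal/mol off, inside the margin.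

How often such an estimate holds was counted on some computed cases of the class; for further cases it may hold less often.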